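`CC(C)[C@H:8](C(C)(C)C)[C:7](=O)[N:6]=[N+:4]=[N-:2]`

To find the bonds that have to be made and broken at C8, C7, N6 and N4, look at the step as drawn: `CC(C)[C@H:8](C(C)(C)C)[C:7](=O)[N:6]=[N+:4]=[N-:2]>>CC(C)[C@H:8](C(C)(C)C)[N:6]=[C:7]=O.[N:4]#[N:2]`. The step drawn here, read from left to right, is a Curtius rearrangement.

What do you have on the left? One molecule, an acyl azide: C7 is a carbonyl carbon, joined to its oxygen, to C8 and to N6, and N6 starts the chain of three nitrogens, N6, N4 and N2. Formal charges sit in that chain, plus on N4 and minus on N2. What do you have on the right? Two molecules: an isocyanate and dinitrogen, the latter made of N4 and N2 alone. Now go through the bonds. C8-N6 is the new bond. C8-C7 is gone, and so is N6-N4, which you see drawn double on the left. C8 passes from C7 to N6, and N6 now stands between C8 and C7. C7-N6 rises to a double bond in the isocyanate. N4-N2, double on the left, is a triple bond on the right, and both formal charges are gone. What does C8 carry? One hydrogen, an isopropyl group and a tert-butyl group, and it is drawn as a stereocentre.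

The energies are electronic, in the gas phase; the two levels differ in how the energy is computed, not in the structures: the geometries are those of B3LYP-D3(BJ)/def2-SVP; by reaction energy is meant the difference between the separate, relaxed molecules of the two sides. The reaction energy of this step is -46.1 kcal/mol at B3LYP-D3(BJ)/def2-SVP, -55.0 kcal/mol at ωB97M-V/def2-TZVP: the reaction energy shifts by -8.9 kcal/mol. Within the class, over 224 counted steps, shifts run from -9.6 kcal/mol to -8.6 kcal/mol in eight cases of ten, with a median of -9.1 kcal/mol; this step is among those counted and lies inside that span. For a further step of this class, take 9.1 kcal/mol off its reaction energy at B3LYP-D3(BJ)/def2-SVP to estimate the one at ωB97M-V/def2-TZVP, give or take 0.5 kcal/mol (how far that span reaches from its median); the margin tells how well the one level can stand in for the other in this class, not how accurate either is. For this step the rule yields -46.1 kcal/mol less 9.1 kcal/mol, that is -55.2 kcal/mol, against -55.0 kcal/mol at ωB97M-V/def2-TZVP, 0.2 kcal/mol away, inside the margin.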